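`N#CC[C:2](CC#N)=[S+:4][O-:7].c1coc([C:3]#[CH:1])n1`

Let us begin with what sits on the reacting atoms. In the sulfine, C2 carries two cyanomethyl arms and is double-bonded to S4, which bears the formal plus charge, while O7 on sulfur bears the formal minus charge. In the alkyne, C1 is the terminal carbon with its hydrogen, and C3 carries an oxazole ring, attached through the ring carbon that lies between oxygen and nitrogen. We write the reaction on the board: `N#CC[C:2](CC#N)=[S+:4][O-:7].c1coc([C:3]#[CH:1])n1>>N#CC[C:2]1(CC#N)[S:4][O:7][CH:1]=[C:3]1c1ncco1`.

As drawn, from left to right, this step is a 1,3-dipolar cycloaddition of a sulfine (a thiocarbonyl oxide) to an alkyne.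

From the drawing, C2-C3 forms and O7-C1 forms. C2-S4 drops to a single bond, and C3-C1 drops from a triple to a double bond. The product holds a five-membered ring of C2, S4, O7, C1 and C3, with the oxazole on C3 and both arms on C2.

We take the saddle point, where the reacting atoms form a ring of five atoms, and the minima on both sides as optimised at B3LYP-D3(BJ)/def2-SVP. Every other level is a single point on those structures. So we have two questions for the board. How high is the barrier at the level of the optimisation, and what does each other level make of this saddle point?

Barriers are counted from the separated molecules; unless something else is named they are given in electronic energy, in the gas phase, at B3LYP-D3(BJ)/def2-SVP. The calculation finds a barrier in electronic energy above the separated molecules at B3LYP-D3(BJ)/def2-SVP in the gas phase that comes to 5.9 kcal/mol. For the step as a whole we write down a reaction energy of -73.6 kcal/mol in electronic energy between the separate, relaxed molecules of the two sides at B3LYP-D3(BJ)/def2-SVP in the gas phase.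

Next on the board comes a barrier in electronic energy above the separated molecules at B3LYP/def2-SVP//B3LYP-D3(BJ)/def2-SVP in the gas phase that comes to 15.7 kcal/mol. The step as a whole carries a reaction energy of -63.6 kcal/mol in electronic energy between the separate, relaxed molecules of the two sides at B3LYP/def2-SVP//B3LYP-D3(BJ)/def2-SVP in the gas phase. Put as a shift, at B3LYP-D3(BJ)/def2-SVP, in electronic energy, the D3(BJ) dispersion term lowers the barrier, counted from the separated molecules, by 9.8 kcal/mol.

Now we write up a barrier in electronic energy above the separated molecules at PBE0-D3(BJ)/def2-SVP//B3LYP-D3(BJ)/def2-SVP in the gas phase that comes to 5.4 kcal/mol. Across the step we note a reaction energy of -80.9 kcal/mol in electronic energy between the separate, relaxed molecules of the two sides at PBE0-D3(BJ)/def2-SVP//B3LYP-D3(BJ)/def2-SVP in the gas phase. As a shift, in electronic energy in the gas phase, the change from B3LYP-D3(BJ)/def2-SVP to PBE0-D3(BJ)/def2-SVP//B3LYP-D3(BJ)/def2-SVP moves the barrier, counted from the separated molecules, by 0.5 kcal/mol, which counts as about the same.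

Last comes a barrier in electronic energy above the separated molecules at ωB97M-V/def2-TZVP//B3LYP-D3(BJ)/def2-SVP in the gas phase that comes to 17.3 kcal/mol. Across the step stands a reaction energy of -61.5 kcal/mol in electronic energy between the separate, relaxed molecules of the two sides at ωB97M-V/def2-TZVP//B3LYP-D3(BJ)/def2-SVP in the gas phase. As a shift, in electronic energy in the gas phase, the change from B3LYP-D3(BJ)/def2-SVP to ωB97M-V/def2-TZVP//B3LYP-D3(BJ)/def2-SVP raises the barrier, counted from the separated molecules, by 11.3 kcal/mol.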